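`Cc1cc[cH:4][c:11](-[n:7]2[c:2](=[S:6])[nH][n:12][c:10]2-[c:8]2cccc[c:5]2C)[c:9]1[CH3:1]`
`C[CH2:14][c:15]1ccc[cH:16][c:19]1-[n:18]1[c:20]([CH3:17])cc(C(=O)Nc2ccc3ccccc3n2)[n:21]1`

The moving part in each molecule is the bond from a ring nitrogen to a benzene carbon: N7-C11 in `Cc1cc[cH:4][c:11](-[n:7]2[c:2](=[S:6])[nH][n:12][c:10]2-[c:8]2cccc[c:5]2C)[c:9]1[CH3:1]`, compound P, and N18-C19 in `C[CH2:14][c:15]1ccc[cH:16][c:19]1-[n:18]1[c:20]([CH3:17])cc(C(=O)Nc2ccc3ccccc3n2)[n:21]1`, compound Q. The step, each time, is a turn about the bond between two aromatic rings, through the plane. The drawings share this much: the nitrogen belongs to an azole ring, the carbon belongs to a benzene ring, and that benzene ring carries an alkyl carbon on one flank of the axis and a hydrogen on its other flank. Geometries and energies were computed with OrbMol v2, a neural network potential. The drawings part at the azole ring, a triazole in compound P and a pyrazole in compound Q, and an answer must read its flanks before it turns to any energy.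

Begin with compound P. Next to the axis of compound P, C10 bears an aryl ring, C2 bears a sulfur substituent, C9 bears a methyl group and C4 bears a hydrogen. Going through the plane brings C10 of compound P past C4 and C2 past C9. The aryl ring at C10 hangs on a bond of its own, and it carries a methyl group beside that bond. A turn about C8-C10 of compound P comes with the motion. The twist about N7-C11 of compound P is about 65° in the starting form, 9° at the top of the barrier and about 70° in the final form, and the torsion C10-N7-C11-C9 of compound P measures 175° at the top of the barrier. Where C10 of compound P passes C4, the nearest approach is C8···H4 at 2.15 Å, and where C2 of compound P passes C9, the nearest approach is S6···H1 at 2.51 Å. At the top of the barrier N7-C11 of compound P comes to 1.46 Å; it is 1.43 Å in the starting form and 1.43 Å in the final form, and the angle C2-N7-C11 of compound P is 125° in the starting form, 132° at the top of the barrier and 125° in the final form. With the geometry in hand, the energies can follow. All is gas phase and electronic energy, with the starting form as the zero. End minus start of compound P comes to 0.0 kcal/mol, and the two count as level. The turn crosses a barrier of 32.7 kcal/mol for compound P. One starting conformer of each molecule was followed.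

Compound Q takes the same reading in the same order. Around N18-C19 of compound Q, C20 bears a methyl group, N21 is bare, C15 bears a methylene carbon and C16 bears a hydrogen. At the top of the barrier C20 of compound Q faces C16 and N21 faces C15. The methylene carbon at C15 belongs to an ethyl group, and H14 is among its hydrogens. The twist about N18-C19 of compound Q moves from about 75° through 2° at the top of the barrier to about 70°, and at the top of the barrier the torsion C20-N18-C19-C15 of compound Q comes to -178°. On the edge where C20 of compound Q faces C16, the closest contact at the top of the barrier is H17···H16 at 2.01 Å, and on the edge where N21 of compound Q faces C15, the closest contact at the top of the barrier is N21···H14 at 2.31 Å. N18-C19 of compound Q is 1.43 Å in the starting form, 1.44 Å at the top of the barrier and 1.43 Å in the final form, and the angle C20-N18-C19 of compound Q moves from 127° through 131° at the top of the barrier to 127°. The end of compound Q lies at 0.1 kcal/mol against the start, which counts as level. The same kind of turn passes through a saddle point 9.6 kcal/mol above the start for compound Q.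

Which flanks demand the taller climb, the aryl ring and sulfur atom of compound P or the methyl group and bare nitrogen of compound Q? From compound Q to compound P the barrier goes up by 23.1 kcal/mol. Compound P carries a further methyl group on the ring carbon beside C9, and compound Q carries an amide link to a quinoline ring on its pyrazole. The molecules differ in more than the groups next to the axis. The path in each case was followed through the plane from the starting form to the final form. In each molecule one way over the top was computed, and more may exist. The energies quoted here come from that calculation alone. The potential's training target was ωB97M-V/def2-TZVPD, which it reproduces approximately.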